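`Cl[C:7]#[N+:3][O-:6].O=C1CCC[C:5](Cl)=[CH:2]1>>O=C1CCC[C@:5]2(Cl)[O:6][N:3]=[C:7](Cl)[C@H:2]12`

`[CH:7]#[N+:3][O-:6].O=C1CCC[C:5](Cl)=[CH:2]1>>O=C1CCC[C@@:5]2(Cl)[O:6][N:3]=[CH:7][C@@H:2]12`

The two reactions drawn here belong to one class: read from left to right, each is a 1,3-dipolar cycloaddition of a nitrile oxide to an alkene.

In both the chloro member and the hydrogen member, the alkene partner is `O=C1[CH:2]=[C:5](Cl)CCC1`, a cyclohexenone: a six-membered carbon ring with a ketone carbonyl. Its ring double bond is C2-C5. C2 is bonded to the carbonyl carbon and carries a hydrogen, and C5 carries a chlorine. The nitrile oxide brings the chain of C7, N3 and O6, with a triple bond C7-N3, a formal positive charge on N3 and a formal negative charge on O6. In both members two bonds form, C7-C2 and O6-C5, and the drawing shows no bond breaking outright. C2-C5 drops to a single bond, and C7-N3 drops to a double bond. The one group that differs sits on C7: a chlorine in the chloro member, a hydrogen in the hydrogen member. C7 is itself a reacting atom, one end of the new bond C7-C2. Each product holds a five-membered ring of O6, N3, C7, C2 and C5, fused to the carbon ring along C2-C5. The ketone remains, C5 keeps its chlorine, and C7 keeps its group.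

Both members' barriers are counted from the separated molecules; electronic energy and the gas phase hold for every barrier here; no structure is optimised anew for either level: the geometries are those of B3LYP-D3(BJ)/def2-SVP; two barriers that lie 1.0 kcal/mol or less apart count as too close to call.

At B3LYP-D3(BJ)/def2-SVP one finds a barrier of 3.5 kcal/mol for the chloro member and of 9.5 kcal/mol for the hydrogen member; the chloro member's is the lower by 6.0 kcal/mol.

At ωB97M-V/def2-TZVP, the chloro member has a barrier of 8.2 kcal/mol and the hydrogen member one of 13.4 kcal/mol: the chloro member has the lower one, by 5.2 kcal/mol.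

From B3LYP-D3(BJ)/def2-SVP to ωB97M-V/def2-TZVP the chloro member's barrier moves by +4.7 kcal/mol and the hydrogen member's by +3.9 kcal/mol; the gap, the hydrogen member's barrier less the chloro member's, goes from +6.0 kcal/mol to +5.2 kcal/mol: a move of 0.8 kcal/mol.

Across 781 counted pairs of 884 reactions in this class, the median size of a barrier's move is 4.8 kcal/mol, that of a gap's move 0.3 kcal/mol; 0.6 kcal/mol or less holds for eight of ten gaps; 445 of the pairs have a gap that is called at B3LYP-D3(BJ)/def2-SVP: at ωB97M-V/def2-TZVP the order is kept in 409 of these, turned round in none and too close to call in 36; the count holds this pair too.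

As for a further pair of this class, the estimate of the gap at ωB97M-V/def2-TZVP is the gap at B3LYP-D3(BJ)/def2-SVP, to within 0.6 kcal/mol in eight cases of ten; a barrier by itself moves by 4.8 kcal/mol in the median, at least twice as far as a gap (0.3 kcal/mol); these numbers are on the change of level alone, not on how true either level is.

The gap of this pair moves by 0.8 kcal/mol, which lies beyond the 0.6 kcal/mol of eight in ten; the pair's order holds: the chloro member has the lower barrier at B3LYP-D3(BJ)/def2-SVP and at ωB97M-V/def2-TZVP.

How often such an estimate holds was counted on some computed cases of the class; for further cases it may hold less often.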